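Notes on one step, for later. The forecaster saw the two structures, the bonds that change, the level and the medium. It saw no energy, no length and no charge from the calculation.

The step as drawn: `O=c1o[cH:5][cH:2][cH:3][cH:4]1.O=[N+]([O-])[CH:1]=[CH2:8]>>O=C1O[C@H:5]2[CH:2]=[CH:3][C@@H:4]1[C@H:1]([N+](=O)[O-])[CH2:8]2`. As drawn, from left to right, this step is a Diels-Alder reaction of a 2-pyrone with an alkene. Partner A is `O=c1[cH:4][cH:3][cH:2][cH:5]o1`, which bears C2, C3, C4 and C5, and partner B is `[CH2:8]=[CH:1][N+](=O)[O-]`, which bears C1 and C8.

Reading the drawing first. Partner A is a six-membered ring of five carbons and one oxygen, with a carbonyl on the carbon next to that oxygen. C5 is bonded to the ring oxygen, and C4 is bonded to the carbonyl carbon. Partner B is a two-carbon alkene: C1 bears the nitro group and C8 is the methylene end. C4-C1 forms and C5-C8 forms. C1-C8 drops to a single bond. The product has its one carbon-carbon double bond between C2 and C3, and the carbonyl carbon and ring oxygen form a bridge between C4 and C5.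

The forecaster reasoned that the lactone ring would hold the diene carbons in the needed shape. It thought that delocalization across the lactone would make partner A a somewhat reluctant diene. The forecaster expected the nitro group on C1 to lower the empty orbital of partner B, so that donation from partner A should carry the reaction. It concluded that the barrier should stay below that of an unactivated case.

For the lengths, the forecaster reasoned that the nitro group would make C8 the electrophilic end of the alkene. It mistook C5 for the nucleophilic end of the diene because it stands next to the ring oxygen, whose donation in fact makes the far end, C4, the nucleophilic one. The forecaster expected C5-C8 to be the shorter bond at the transition state and C4-C1 the longer one. The forecaster argued that the transition state would have to give up much of the delocalization of partner A. It judged that the saddle point should be central.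

Now the calculation, starting with the shape of the path. The path has a single stage. The saddle point on it carries a single imaginary frequency of 522i cm-1.

How high is that saddle point? The setting, unless another is named: electronic energy, ωB97M-V/def2-TZVP//B3LYP-D3(BJ)/def2-SVP, the gas phase, with a barrier measured from the complex of the two partners. The barrier in electronic energy above the complex of the two partners in the gas phase, always with the saddle point and the minima on both sides as optimised at B3LYP-D3(BJ)/def2-SVP, comes to 19.2 kcal/mol at B3LYP-D3(BJ)/def2-SVP, 21.6 kcal/mol at B3LYP/6-31G(d), 18.8 kcal/mol at B3LYP-D3(BJ)/6-31G(d), 17.1 kcal/mol at PBE0-D3(BJ)/def2-TZVP and 22.3 kcal/mol at ωB97M-V/def2-TZVP. The blind forecast of 17.0 kcal/mol for the barrier in electronic energy above the complex of the two partners at ωB97M-V/def2-TZVP//B3LYP-D3(BJ)/def2-SVP in the gas phase turned out 5.3 kcal/mol too low. The path then runs on to the product, with a reaction energy that comes to -25.9 kcal/mol in electronic energy between the minima at the two ends of the path at ωB97M-V/def2-TZVP//B3LYP-D3(BJ)/def2-SVP in the gas phase.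

What does bending the partners cost? The electronic distortion energy of partner A at B3LYP-D3(BJ)/def2-SVP in the gas phase, 21.5 kcal/mol, is larger than that of partner B, 11.6 kcal/mol. Against that cost stands an electronic interaction energy of -21.7 kcal/mol between the two distorted partners at the transition state at B3LYP-D3(BJ)/def2-SVP in the gas phase.

Next, the frontier orbitals of the two molecules on their own. Partner A has the HOMO of partner A at -6.7 eV at B3LYP-D3(BJ)/def2-SVP and the LUMO of partner A at -1.9 eV at B3LYP-D3(BJ)/def2-SVP. Partner B has the HOMO of partner B at -8.2 eV at B3LYP-D3(BJ)/def2-SVP and the LUMO of partner B at -2.7 eV at B3LYP-D3(BJ)/def2-SVP. The gap from the HOMO of partner A to the LUMO of partner B at B3LYP-D3(BJ)/def2-SVP, 4.0 eV, is smaller than the gap from the HOMO of partner B to the LUMO of partner A at B3LYP-D3(BJ)/def2-SVP, 6.3 eV.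

Bond lengths now, beginning with the new bond at the methylene end. The optimised structure has a C5-C8 distance of 2.05 Å at the transition state. The forecast of 2.05 Å for C5-C8 turned out exactly right, which counts as a hit. At the nitro-bearing carbon, the same structure has a C4-C1 distance of 2.33 Å. The forecast of 2.45 Å for C4-C1 turned out 0.12 Å too long, which counts as a hit. The other end of the path gives a C4-C1 distance of 1.56 Å at the product end of the path and a C5-C8 distance of 1.54 Å. Back to the imaginary frequency for a moment. C5-C8 makes up 68% of the stretching of the two forming bonds in the imaginary mode, and C4-C1 makes up 32% of the stretching of the two forming bonds in the imaginary mode.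

Then the electrons. Charges are IAO charges and bond orders are Wiberg bond orders in the IAO basis, at B3LYP-D3(BJ)/def2-SVP. On charge, partner A has given up 0.10 e of charge at the transition state, and partner B has taken up 0.10 e of charge at the transition state. The two new bonds appear as C5-C8 with a bond order of 0.46 at the transition state and C4-C1 with a bond order of 0.30. Around the ring of partner A the saddle point has C3-C2 with a bond order of 1.47, C4-C3 with a bond order of 1.40 and C2-C5 with a bond order of 1.31. The alkene bond of partner B stands as C1-C8 with a bond order of 1.42.

How far have the new bonds come? C5-C8 has covered 47% of the way to its product bond order, and C4-C1 has covered 32% of the way to its product bond order. On average the two forming bonds stand at 39% of their change in bond order. The blind forecast that the transition state would be central does not hold: the saddle point is early.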